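`CO[c:1]1[cH:7][cH:5]o[cH:9]1.COC(=O)[CH:4]=[O:8]`

Two new bonds have to be made: C9-C4 and C5-O8. C9 and C5 are the two ring carbons beside the oxygen of the furan `CO[c:1]1[cH:7][cH:5]o[cH:9]1`, and C4 and O8 are the carbon and the oxygen of an aldehyde group. To make those two bonds, the furan reshuffles its double bonds: C9-C1 drops to a single bond, C7-C5 drops to a single bond, and C1-C7 rises to a double bond. On the aldehyde side, C4-O8 drops to a single bond. No bond is lost altogether. Written out for the methoxycarbonyl member, the whole change is `CO[c:1]1[cH:7][cH:5]o[cH:9]1.COC(=O)[CH:4]=[O:8]>>COC(=O)[C@@H:4]1[C@@H:9]2O[C@@H:5]([CH:7]=[C:1]2OC)[O:8]1`. In the product the ring oxygen still joins C5 and C9, now as a bridge, and the methoxy group stays on C1, on the new double bond. At the transition state the reacting atoms C9, C4, O8, C5, C7 and C1 form a ring of six atoms in every member.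

The furan is the same in all six members. What changes is the group on C4. C4 is itself a reacting atom, the carbon that takes up the new bond to C9, and the group hangs straight on the ring of reacting atoms. In every member the atom bound to C4 in that group is a carbon. Read from the drawings, the six fall into two sets. The methyl member `C[CH:4]=[O:8]`, the ethyl member `CC[CH:4]=[O:8]` and the cyclopropyl member `[O:8]=[CH:4]C1CC1` carry only carbon and hydrogen in the group. The other three carry oxygen or fluorine on the carbon bound to C4: the methoxymethyl member `COCC=O` has one oxygen there, the trifluoromethyl member `O=CC(F)(F)F` has three fluorines, and the methoxycarbonyl member `COC(=O)C=O` has the two oxygens of its ester group.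

Anyone planning to run this has plain questions. How high is the climb for each member? Which of the two new bonds has come further at the transition state? And which other quantity moves from one member to the next along with the barrier?

Energies are given in electronic energy at ωB97M-V/def2-TZVP//B3LYP-D3(BJ)/def2-SVP in the gas phase, unless something else is named, and a barrier is counted from the separated molecules. Each member's transition state is the exo one; the endo paths are not compared here. Set the methoxycarbonyl member beside the ethyl member, one from each set, and the barrier in electronic energy above the separated molecules at ωB97M-V/def2-TZVP//B3LYP-D3(BJ)/def2-SVP in the gas phase for the ethyl member, 21.7 kcal/mol, is higher than that for the methoxycarbonyl member, 13.0 kcal/mol. Do the same with the cyclopropyl and trifluoromethyl members, and the barrier in electronic energy above the separated molecules at ωB97M-V/def2-TZVP//B3LYP-D3(BJ)/def2-SVP in the gas phase for the cyclopropyl member, 22.7 kcal/mol, is higher than that for the trifluoromethyl member, 9.7 kcal/mol. The remaining pair, again one from each set, is methoxymethyl and methyl: the barrier in electronic energy above the separated molecules at ωB97M-V/def2-TZVP//B3LYP-D3(BJ)/def2-SVP in the gas phase for the methyl member, 20.9 kcal/mol, is higher than that for the methoxymethyl member, 17.3 kcal/mol. Across all six, the calculation gives a range of 13.0 kcal/mol between the lowest and the highest value of the barrier in electronic energy above the separated molecules at ωB97M-V/def2-TZVP//B3LYP-D3(BJ)/def2-SVP in the gas phase in the series.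

Now the geometry at the transition state, read at the new C5-O8 bond in each member. In rising order of the length of C5-O8 at the transition state: the methoxycarbonyl member, 2.02 Å; the cyclopropyl member, 2.07 Å, and the ethyl member, 2.08 Å, and the methyl member, 2.08 Å, about the same; the methoxymethyl member, 2.12 Å; the trifluoromethyl member, 2.16 Å. Does the C5-O8 distance go along with the barrier here? Among the six members, in eight of the twelve pairs that differ in both, the lower barrier in electronic energy above the separated molecules at ωB97M-V/def2-TZVP//B3LYP-D3(BJ)/def2-SVP in the gas phase goes with the longer C5-O8 distance at the transition state, in the other four with the shorter: the two do not go one way together; in one further pair the barrier differs though that distance does not.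

Next come the two new bonds, read by bond order. The bond orders are of Wiberg's kind, in the IAO basis, at B3LYP-D3(BJ)/def2-SVP. Which of the two has come further? Take the methyl member: C9-C4 is further along than C5-O8 at the transition state of the methyl member, with C9-C4 measuring 1.84 Å at the transition state of the methyl member. In figures, C9-C4 has covered 64% of the way to its product bond order, and C5-O8 has covered 37% of the way to its product bond order. Turning to the group with three fluorines, C9-C4 has covered 65% of the way to its product bond order at the transition state of the trifluoromethyl member, and C5-O8 has covered 32% of the way to its product bond order. With the ester group on C4, C9-C4 has covered 66% of the way to its product bond order at the transition state of the methoxycarbonyl member, and C5-O8 has covered 41% of the way to its product bond order. As for where the saddle point stands along the path, the transition state is central in all six members.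

Last comes the overall step, from the furan and its partner to the bridged product. Now the reaction energies. In rising order of the reaction energy in electronic energy between the separate, relaxed molecules of the two sides at ωB97M-V/def2-TZVP//B3LYP-D3(BJ)/def2-SVP in the gas phase: the trifluoromethyl member, -12.2 kcal/mol; the methoxycarbonyl member, -9.2 kcal/mol; the methoxymethyl member, -7.5 kcal/mol; the methyl member, -4.1 kcal/mol, and the ethyl member, -3.7 kcal/mol, about the same; the cyclopropyl member, -1.5 kcal/mol. Does the reaction energy go along with the barrier here? Among the six members, in every pair that differs in both, the lower barrier in electronic energy above the separated molecules at ωB97M-V/def2-TZVP//B3LYP-D3(BJ)/def2-SVP in the gas phase goes with the lower reaction energy between the separate, relaxed molecules of the two sides.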